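In `[CH3:2][CH2:5][NH:1]C[C:6](=[O:4])NO` the amine nitrogen N1 carries one hydrogen, an ethyl group made of C5 and C2, and a methylene group that links it to the carbonyl carbon C6. C6 is double-bonded to O4 and also holds the nitrogen of the hydroxylamine end. H2 is one of the hydrogens on the terminal carbon C2.

What has to happen to reach `ONC1(O)CN1` and `C=C`? The labelled reaction is `ON[C:6](C[NH:1][CH2:5][CH3:2])=[O:4]>>ON[C:6]1([OH:4])C[NH:1]1.[CH2:2]=[CH2:5]`. N1-C6 forms, and with the methylene carbon between these two atoms a ring of three atoms closes in the product. O4-H2 forms and C2-H2 breaks, so the hydrogen passes from the ethyl end to the carbonyl oxygen. C5-N1 breaks and sets the two ethyl carbons free. C6-O4 drops to a single bond, and C5-C2 rises to a double bond.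

How are these atoms arranged at the saddle point? N1, C5, C2, H2, O4 and C6 form a ring of six atoms there. The saddle point and the minima on both sides of it were optimised at B3LYP-D3(BJ)/def2-SVP; each other level is a single point on those geometries.

How high is the barrier, and how does the number move when the level changes? One convention comes ahead of the energies: unless something else is named, an energy here is an electronic energy at B3LYP-D3(BJ)/def2-SVP in the gas phase, and a barrier is counted from the minimum at the reactant end of the path.

What does each level give for the climb? According to the calculation, on the geometries optimised at B3LYP-D3(BJ)/def2-SVP, the saddle point's and those of the minima on both sides, the barrier in electronic energy above the minimum at the reactant end of the path in the gas phase comes to 84.6 kcal/mol at B3LYP/def2-SVP, 83.3 kcal/mol at M06-2X/def2-TZVP, 84.6 kcal/mol at ωB97M-V/def2-TZVP and 84.8 kcal/mol at B3LYP-D3(BJ)/def2-SVP.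

What about the energy of the products' side? At the geometry's own level the calculation gives a reaction energy of 53.5 kcal/mol in electronic energy between the minima at the two ends of the path at B3LYP-D3(BJ)/def2-SVP in the gas phase. With the dispersion term left out it gives a reaction energy of 51.4 kcal/mol in electronic energy between the minima at the two ends of the path at B3LYP/def2-SVP//B3LYP-D3(BJ)/def2-SVP in the gas phase. The next functional gives a reaction energy of 46.1 kcal/mol in electronic energy between the minima at the two ends of the path at M06-2X/def2-TZVP//B3LYP-D3(BJ)/def2-SVP in the gas phase. The remaining one gives a reaction energy of 47.4 kcal/mol in electronic energy between the minima at the two ends of the path at ωB97M-V/def2-TZVP//B3LYP-D3(BJ)/def2-SVP in the gas phase.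

What does the dispersion term do to the barrier? The calculation finds that at B3LYP-D3(BJ)/def2-SVP, in electronic energy, the D3(BJ) dispersion term moves the barrier, counted from the minimum at the reactant end of the path, by 0.1 kcal/mol, which counts as about the same.

Which way do the other two levels go against the geometry's own? For one of them, going from B3LYP-D3(BJ)/def2-SVP to M06-2X/def2-TZVP//B3LYP-D3(BJ)/def2-SVP, in electronic energy in the gas phase, lowers the barrier, counted from the minimum at the reactant end of the path, by 1.5 kcal/mol. For the other, going from B3LYP-D3(BJ)/def2-SVP to ωB97M-V/def2-TZVP//B3LYP-D3(BJ)/def2-SVP, in electronic energy in the gas phase, moves the barrier, counted from the minimum at the reactant end of the path, by 0.2 kcal/mol, which counts as about the same.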